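`CC[C@:9](CC(=O)C(F)(F)F)([CH2:8]C)[S@:6](C)=[O:4]`

Which groups sit at the reacting atoms? Sulfur S6 in `CCC(CC)(CC(=O)C(F)(F)F)[S@](C)=O` bears a methyl group and the oxygen O4, and its remaining bond runs to C9. C9 carries three carbon substituents besides S6: an ethyl group, a second ethyl group whose methylene carbon is C8, and a methylene group that leads on to a ketone carbonyl bearing a trifluoromethyl group. C8 bears H8, a further hydrogen and a methyl group.

What does the drawing connect? The reaction as drawn is `CC[C@:9](CC(=O)C(F)(F)F)([CH2:8]C)[S@:6](C)=[O:4]>>CC/[C:9](CC(=O)C(F)(F)F)=[CH:8]\C.C[S:6][OH:4]`.

The step drawn here, read from left to right, is a sulfoxide syn elimination.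

Which bonds change at the hydrogen? H8 passes from C8 to O4: H8-C8 breaks and H8-O4 forms.

Which bonds change at the carbon framework? C9-S6 breaks, and C8-C9 rises to a double bond, while in the departing group S6-O4 drops to a single bond. Two drawn bonds break and one forms, with the sulfur and its oxygen departing from the carbon skeleton as one molecule.

What comes out? The alkene `C/[CH:8]=[C:9](\CC)CC(=O)C(F)(F)F` has C9 as one end of its double bond, bearing the ethyl group and the methylene group of the ketone arm. C8 is the other end, bearing the methyl group and one hydrogen. The second product, `C[S:6][OH:4]`, has S6 bonded to its methyl group and to O4, and O4 now bears the former H8.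

The barriers told here are electronic energies, all at B3LYP-D3(BJ)/def2-SVP; nothing was optimised in a solvent model: the gas-phase geometries are kept, and the energy in such a model is computed on them as they are; as its zero a barrier has the reactant at its lowest located minimum. In a conductor-like polarizable continuum model of acetonitrile this step's barrier is 26.7 kcal/mol; in the SMD (solvation model based on density) continuum model of acetonitrile it is 26.3 kcal/mol, and the shift is -0.4 kcal/mol. Taking the 96 counted steps of the class together, eight of ten shifts lie from -1.0 kcal/mol to -0.4 kcal/mol, around a median of -0.8 kcal/mol; this step is one of the counted; it lies at the upper edge of that span. With a further step of the class in view, its barrier in the conductor-like model of acetonitrile less 0.8 kcal/mol stands for the one in the SMD model of acetonitrile; the margin that goes with the estimate is 0.4 kcal/mol, the span's greatest distance from the median; the margin tells how well the one model's barrier can stand in for the other's, nothing on either model's accuracy. With this step's own numbers the rule reads 26.7 kcal/mol less 0.8 kcal/mol, or 25.9 kcal/mol; the barrier computed in the SMD model of acetonitrile is 26.3 kcal/mol; the gap, 0.4 kcal/mol, lies inside the margin; the barrier in the conductor-like model of acetonitrile, left as it is, lies just as far from the value computed in the SMD model of acetonitrile, 0.4 kcal/mol. On the same geometries the more reliable ωB97M-V/def2-TZVP puts this step's gas-phase barrier 12.5 kcal/mol higher than B3LYP-D3(BJ)/def2-SVP does.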